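The forecaster had only the drawn structures, the list of bonds that change and the setting of the calculation; no energy, no length and no bond order was in view. What the drawing shows is this. The reactant `c1[nH]c[c:7]([O:6][CH3:1])[n:3]1` is a five-membered ring with two nitrogens and a methoxy group on C7. The methyl carbon C1 hangs on O6, O6 is bonded to C7, and C7 is bonded to the ring nitrogen N3. In the product `c1[nH]c[c:7]([O-:6])[n+:3]1[CH3:1]` the methyl group stands on N3, which is drawn with a positive charge, and O6 is drawn with a negative charge. Between the two drawings C1-O6 breaks and C1-N3 forms. The reacting atoms C1, O6, C7 and N3 make a ring of four atoms at the transition state.

The forecaster reasoned that C1 would have to bridge O6 and N3 while both stay attached to C7. It reasoned that the angle at C1 would be forced to be acute, so that the two partial bonds would point in poor directions for overlap. From this the forecaster expected a very large barrier for the methyl shift. The forecaster thought that the charge-separated product would push that barrier up. Both partial bonds were expected to be long and close to equal. The forecaster guessed that the bond to nitrogen would be slightly the shorter one, because it thought nitrogen the better nucleophile and thought the product would pull the transition state toward itself. The forecaster judged that balanced distances should make the transition state central.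

The energies at ωB97X-D3/def2-TZVP are electronic energies in the gas phase, each side as the set optimised it: the energies and the saddle point come from the data set of Grambow, Pattanaik and Green, which checked that the motion of the imaginary mode fits the bonds that change and reports no path followed down from the saddle point. Ours, at B3LYP-D3(BJ)/def2-SVP on the set's geometries, are the bond orders (Wiberg, IAO basis), the IAO charges and any energy named at that level.

The geometry of the four-membered arrangement comes before the energies. For the new bond, the optimised saddle point has C1-N3 measuring 2.11 Å at the transition state, to be set beside C1-N3 measuring 1.44 Å in the product. On that distance: the blind forecast of 1.98 Å for C1-N3 at the transition state was 0.13 Å too short, which counts as a hit. The old bond to oxygen shows C1-O6 measuring 1.42 Å in the reactant, and the saddle point has C1-O6 measuring 2.10 Å at the transition state. The forecast of 2.02 Å for C1-O6 was 0.08 Å too short, which counts as a hit.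

Bond orders say how much bonding the methyl carbon keeps in that picture. The calculation finds a bond order of 0.43 for C1-N3 and a bond order of 0.42 for C1-O6. The two bonds that tie the heteroatoms to C7 are part of the four-membered ring as well, and there the computed values are a bond order of 1.18 for C7-N3 and a bond order of 1.29 for O6-C7. As shares of each bond's whole change: C1-N3 has made 43% of its change in bond order, and C1-O6 has made 57% of its change in bond order. On average the two forming and breaking bonds stand at 50% of their change in bond order. As to where the saddle point lies between the two sides, the blind forecast that the transition state would be central holds: the transition state is central.

The charges show what the oxygen carries when the methyl group is held between the two heteroatoms. O6 has a charge of -0.33 e on O6 in the reactant and a charge of -0.51 e on O6 at the transition state. For the nitrogen the same pair is a charge of -0.37 e on N3 in the reactant and a charge of -0.29 e on N3 at the transition state.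

Now the energies. The two sides of the reaction are separated by a reaction energy of 1.8 kcal/mol. For the way back the computed figure is a reverse barrier of 70.0 kcal/mol above the product. In the forward direction the methyl shift has a barrier above the reactant that comes to 71.9 kcal/mol. Against that figure, the blind forecast of 58.0 kcal/mol for the barrier was 13.9 kcal/mol too low.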